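What did the forecaster think first on seeing the two structures? It thought of a four-atom chain meeting a two-atom unit. Here they are, as drawn: `CC(C)C[C:4](=[O:2])[CH:5]=[C:8]=[O:6].CO[C:1]#[CH:3]>>CO[c:1]1[c:8](=[O:6])[cH:5][c:4](CC(C)C)[o:2][cH:3]1`.

The step drawn here, read from left to right, is a [4+2] cycloaddition of an alpha-oxoketene with an alkyne to a 4H-pyran-4-one.

Partner A is `CC(C)C[C:4](=[O:2])[CH:5]=[C:8]=[O:6]`, which bears O2, C4, C5, O6 and C8, and partner B is `[CH:3]#[C:1]OC`, which bears C1 and C3.

Read the drawing with me. In partner A, O2 is double-bonded to C4, C4 bears the isobutyl group and is joined to C5, and C5 is double-bonded to C8, which carries O6. In partner B, C1 bears the methoxy group and is triple-bonded to C3, which carries a hydrogen. Two bonds form, O2-C3 and C8-C1, and they close a six-membered ring with O2 in it. In the product, O6 remains on C8 as the ring ketone.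

What can you reason from that alone? The forecaster reasoned that C8 would be the strongly electrophilic site of partner A and that O2 would be a nucleophilic end. It argued that the methoxy group would push electron density toward C3 and would leave C1 comparatively poor in it. It concluded that the electrophilic carbon would meet the less nucleophilic alkyne carbon and that the donor-acceptor pull would be weak. It expected both forming bonds to have much the same length at the saddle point, with C8-C1 slightly shorter because carbon-carbon bond formation would be the stronger interaction. And the barrier? The forecaster reasoned that this pairing would leave the polarization of the alkyne unused and that the climb from the complex would pay for that. It concluded that the transition state would be central because the forming bonds would still be long.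

Now open the calculation. The path runs in one stage, and the saddle point carries a single imaginary frequency of 448i cm-1.

How long is the new carbon-oxygen contact there? The optimised structure has an O2-C3 distance of 2.17 Å at the transition state. The forecast of 2.28 Å for O2-C3 was 0.11 Å too long, which counts as a hit. Turn to the carbon-carbon contact, where the same structure has a C8-C1 distance of 2.14 Å. The forecast of 2.20 Å for C8-C1 was 0.06 Å too long, which counts as a hit.

For scale, look at the other end, with an O2-C3 distance of 1.36 Å at the product end of the path and a C8-C1 distance of 1.49 Å.

How far have the bonds come, then? You need a yardstick for that: bond orders are Wiberg bond orders in the IAO basis and charges are IAO charges, at B3LYP-D3(BJ)/def2-SVP. The saddle point has O2-C3 with a bond order of 0.21 at the transition state and C8-C1 with a bond order of 0.29. O2-C3 has covered 19% of the way to its product bond order, and C8-C1 has covered 28% of the way to its product bond order. On average the two forming bonds stand at 24% of their change in bond order. The blind forecast that the transition state would be central does not hold: the saddle point is early.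

And the bonds of the old framework? The saddle point has O2-C4 with a bond order of 1.59 at the transition state, C4-C5 with a bond order of 1.23 and C5-C8 with a bond order of 1.43.

Which orbital pair is the closer one? The gap from the HOMO of partner A to the LUMO of partner B at B3LYP-D3(BJ)/def2-SVP, 8.4 eV, is larger than the gap from the HOMO of partner B to the LUMO of partner A at B3LYP-D3(BJ)/def2-SVP, 5.0 eV.

What does reaching this point cost? Before any energy, fix the convention: unless something else is named, an energy here is a free energy (low modes after Grimme, 1 atm) at ωB97X-D/def2-SVP on geometries from B3LYP-D3(BJ)/def2-SVP in the gas phase, and a barrier is counted from the complex of the two partners. The electronic distortion energy of partner A at B3LYP-D3(BJ)/def2-SVP in the gas phase, 15.4 kcal/mol, is larger than that of partner B, 12.2 kcal/mol. Against these stands an electronic interaction energy of -10.5 kcal/mol between the two distorted partners at the transition state at B3LYP-D3(BJ)/def2-SVP in the gas phase.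

The whole step carries a reaction energy of -54.8 kcal/mol in free energy (low modes after Grimme, 1 atm) between the minima at the two ends of the path at ωB97X-D/def2-SVP//B3LYP-D3(BJ)/def2-SVP in the gas phase.

How high is the barrier, finally? One figure from the calculation is a 17.2 kcal/mol barrier in electronic energy above the separated molecules at B3LYP-D3(BJ)/def2-SVP in the gas phase.

The figure to judge is a 30.3 kcal/mol barrier in free energy (low modes after Grimme, 1 atm) above the complex of the two partners at ωB97X-D/def2-SVP//B3LYP-D3(BJ)/def2-SVP in the gas phase.

The blind forecast of 27.0 kcal/mol for the barrier in free energy (low modes after Grimme, 1 atm) above the complex of the two partners at ωB97X-D/def2-SVP//B3LYP-D3(BJ)/def2-SVP in the gas phase was 3.3 kcal/mol too low.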